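Both reactions start from a four-membered ring holding one oxygen and a carbon-carbon double bond, with a methyl group on its saturated carbon. Both open that ring in a single reaction step, and the bond changes are the same for each. For the acetoxy member the step is drawn as `CC(=O)O[C:4]1=[CH:2][C@H:6](C)[O:9]1>>CC(=O)O[C:4](/[CH:2]=[CH:6]/C)=[O:9]`, and for the dimethylcarbamoyl member as `CN(C)C(=O)[C:4]1=[CH:2][C@@H:6](C)[O:9]1>>CN(C)C(=O)[C:4](/[CH:2]=[CH:6]/C)=[O:9]`.

Reading the atoms as a bench chemist does: O9-C6 breaks, O9-C4 rises to a double bond, C2-C6 rises to a double bond, and C4-C2 drops to a single bond. The methyl group stays on C6 throughout.

One thing differs, the group on C4. The acetoxy reactant `CC(=O)O[C:4]1=[CH:2][C@H:6](C)[O:9]1` has that group joined through an oxygen, and the dimethylcarbamoyl reactant `C[C@@H:6]1[CH:2]=[C:4](C(=O)N(C)C)[O:9]1` has it joined through a carbonyl carbon. The group sits directly on a reacting atom. C4 is bonded to O9 and C2, and it is no end of the bond that breaks.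

What does that swap do to the height of the barrier? How far has the breaking bond stretched at each transition state? Where does each step end?

Unless something else is named, an energy here is an electronic energy at ωB97M-V/def2-TZVP on geometries from B3LYP-D3(BJ)/def2-SVP in the gas phase, and a barrier is counted from the reactant at its lowest located minimum. For the barrier, going from the dimethylcarbamoyl member to the acetoxy member lowers the barrier in electronic energy above the reactant at its lowest located minimum at ωB97M-V/def2-TZVP//B3LYP-D3(BJ)/def2-SVP in the gas phase by 3.5 kcal/mol, from 25.3 kcal/mol to 21.8 kcal/mol.

Now the two transition states, side by side. The bond to ask about next is O9-C6, the one bond that breaks outright. In the optimised structures, O9-C6 at the transition state of the dimethylcarbamoyl member, 1.97 Å, and that bond at the transition state of the acetoxy member, 1.98 Å, are about the same.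

The other three bonds change order, and the next thing to place is the point the whole step has reached. On the measure of how far bonds have changed, bond orders are Wiberg bond orders in the IAO basis, at B3LYP-D3(BJ)/def2-SVP. As to the place of the transition state along the path, the transition state is central in both members.

Then the far end of the path. The ring is gone in both products, `C/[CH:6]=[CH:2]/[C:4](=[O:9])OC(C)=O` from the acetoxy member and `C/[CH:6]=[CH:2]/[C:4](=[O:9])C(=O)N(C)C` from the dimethylcarbamoyl member, each an open chain with a new carbonyl at O9. In the calculation, the reaction energy in electronic energy between the separate, relaxed molecules of the two sides at ωB97M-V/def2-TZVP//B3LYP-D3(BJ)/def2-SVP in the gas phase for the dimethylcarbamoyl member, -24.3 kcal/mol, is higher than that for the acetoxy member, -31.8 kcal/mol.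

A second pair of barriers stands beside the first: the barrier in electronic energy above the reactant at its lowest located minimum at B3LYP-D3(BJ)/def2-SVP in the gas phase for the dimethylcarbamoyl member, 22.4 kcal/mol, is higher than that for the acetoxy member, 19.2 kcal/mol.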